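Which bonds change in `C[C:2]1=[CH:4][CH2:7][C:8](=[O:3])[C@H:9]1C>>C/[C:2]([CH:4]=[CH2:7])=[CH:9]\C.[C-:8]#[O+:3]`, and how does this step stand in its class?

As drawn, from left to right, this step is a cheletropic loss of carbon monoxide from a cyclic ketone to a diene.

The carbonyl carbon C8 bears O3 and has two ring neighbours: the methylene carbon C7 and C9, which carries one methyl group and one hydrogen and is a stereocentre as drawn. C9 is joined to C2, which carries the second methyl group and is double-bonded to C4. C4 bears one hydrogen and is joined to C7, closing a five-membered ring. Two bonds break, C7-C8 and C9-C8, and the ring opens. The product side holds two molecules: carbon monoxide `[C-:8]#[O+:3]`, made up of C8 and O3, and the open-chain diene `[CH2:7]=[CH:4]/[C:2](C)=[CH:9]/C`, made up of the other ring atoms with their methyl groups. No bond on the product side joins a new pair of atoms. C8-O3 is drawn double in the ketone and triple in carbon monoxide, with a formal negative charge on C8 and a formal positive charge on O3. In the diene, C7-C4 rises to a double bond, C2-C9 rises to a double bond, and C4-C2 drops to a single bond.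

By reaction energy is meant the difference between the separate, relaxed molecules of the two sides; only the level of the energy changes: the geometries are those of B3LYP-D3(BJ)/def2-SVP; the comparison is of electronic energies in the gas phase. The reaction energy of this step is 29.4 kcal/mol at B3LYP-D3(BJ)/def2-SVP, 25.2 kcal/mol at ωB97M-V/def2-TZVP; the shift is -4.2 kcal/mol. Among the 454 steps counted for this class, the median shift is -4.6 kcal/mol, with eight of ten between -6.5 kcal/mol and -3.4 kcal/mol; this step is among those counted and lies inside that span. Given a further step of the class, the estimate of the reaction energy at ωB97M-V/def2-TZVP is the value at B3LYP-D3(BJ)/def2-SVP less 4.6 kcal/mol, with a margin of 1.9 kcal/mol, that span's farthest reach from its median; the margin tells how well the one level can stand in for the other in this class, not how accurate either is. This step by the rule: 29.4 kcal/mol less 4.6 kcal/mol comes to 24.8 kcal/mol, against 25.2 kcal/mol at ωB97M-V/def2-TZVP, a gap of 0.4 kcal/mol, inside the margin.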